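`FC(F)(F)[N:2]=[C:7]=[N:5]C(F)(F)F.C[C:9](=[O:6])[OH:3]`

I start with what is drawn. A trifluoromethyl group sits on N2 and another sits on N5. C7 stands between those two nitrogens, double-bonded to each. In the other partner, C9 carries a methyl group. O6 is its carbonyl oxygen, and O3 is its hydroxyl oxygen, with H3 attached.

I write the step down: `FC(F)(F)[N:2]=[C:7]=[N:5]C(F)(F)F.C[C:9](=[O:6])[OH:3]>>C[C:9]([O:6]/[C:7]([NH:2]C(F)(F)F)=[N:5]\C(F)(F)F)=[O:3]`. The step drawn here, read from left to right, is an addition of a carboxylic acid to a carbodiimide over a ring of six, giving the O-acylisourea.

Now I count. Two bonds form: N2-H3 and C7-O6. One bond breaks: O3-H3. As drawn, N2-C7 drops to a single bond. O6-C9 drops to a single bond as well. C9-O3 rises to a double bond. That is the bookkeeping, and I commit to it.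

From these structures the forecaster reasoned that the two trifluoromethyl groups would drain both nitrogens. It reasoned that C7 would be an exposed electrophile. It thought that N2 would be a poor base and that proton uptake would be sluggish. The forecaster expected C7-O6 to change before N2-H3. It pictured a path in two stages, with H3 moving in a second phase on the descent. The forecaster expected an early transition state because the electrophile would be so activated and the addition strongly exothermic. It argued that the pull of the trifluoromethyl groups would outweigh the weak basicity of N2 at the barrier.

Now I follow the path. I fix my terms before I read any point. Unless something else is named, an energy here is an electronic energy at B3LYP-D3(BJ)/def2-SVP in the gas phase, and a barrier is counted from the complex of the two partners. The charges are IAO charges and the bond orders are of Wiberg's kind, in the IAO basis.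

I look at the three bonds N2-H3, C7-O6 and O3-H3. 51% into the stretch of the path in which the bonds change, the electronic energy at B3LYP-D3(BJ)/def2-SVP in the gas phase stands at 9.6 kcal/mol above the complex of the two partners; N2-H3 is 1.60 Å long (bond order 0.20), C7-O6 is 1.90 Å long (0.35), O3-H3 is 1.02 Å long (0.65).

Where does the transition state lie? The transition state comes at 56% of the stretch of the path in which the bonds change. The blind forecast that the transition state would be early holds: the three forming and breaking bonds have made 28% of their change in bond order at the transition state, on average: by that measure (under 40% early, over 60% late) it is early; where it lies on the way, in per cent of the stretch, is another measure.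

How high is the climb? The calculation gives an 11.8 kcal/mol barrier in electronic energy above the complex of the two partners at ωB97M-V/def2-TZVP//B3LYP-D3(BJ)/def2-SVP in the gas phase. Beside it stands a 9.7 kcal/mol barrier in electronic energy above the complex of the two partners at B3LYP-D3(BJ)/def2-SVP in the gas phase. The blind forecast of 9.0 kcal/mol for the barrier in electronic energy above the complex of the two partners at B3LYP-D3(BJ)/def2-SVP in the gas phase lies 0.7 kcal/mol under the calculated value and counts as a hit.

Do N2-H3 and O3-H3 change together or one after the other? Along the path N2-H3 and O3-H3 change together.

And what of C7-O6 at the saddle point? At the transition state, C7-O6 is further along than N2-H3. The blind forecast that C7-O6 would change before N2-H3 along the path has the numbers leaning for it: they put C7-O6 ahead, though not by enough on every measure for a firm call.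

As for the shape of the path, the forecast that the path would run in two stages does not hold: the path has a single stage.

I go on along the path. Once again I read N2-H3, C7-O6 and O3-H3. 99% into the stretch of the path in which the bonds change, the electronic energy at B3LYP-D3(BJ)/def2-SVP in the gas phase stands at 10.4 kcal/mol below the complex of the two partners; N2-H3 is 1.03 Å long (bond order 0.77), C7-O6 is 1.41 Å long (0.95), O3-H3 is 1.65 Å long (0.10).

At 99% of that stretch the path is not yet at its end: the energy there lies 4.2 kcal/mol above the minimum at the product end of the path. The step shows a reaction energy in electronic energy between the minima at the two ends of the path at B3LYP-D3(BJ)/def2-SVP in the gas phase that comes to -14.6 kcal/mol.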